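Let us look at what is drawn before we ask for any number. The reactant is `O=[C:8](O)[O:7][C:1](CO)=[CH2:4]`. C1 is a vinylic carbon: it carries a hydroxymethyl group, it is double-bonded to the terminal methylene C4, and it is singly bonded to O7. O7 in turn holds C8, and C8 bears a carbonyl oxygen and a hydroxyl group. The product is `O=[C:8](O)[CH2:4][C:1](CO)=[O:7]`. There C8, with the same two oxygens on it, sits on C4, and O7 has become a carbonyl oxygen on C1.

What has to change between the two pictures? C8-O7 breaks. C4-C8 forms. C4-C1 drops to a single bond, and C1-O7 rises to a double bond. The four atoms C1, O7, C8 and C4 make up a ring of four at the transition state, so the carboxyl carbon is handed from the oxygen to the carbon across one intervening atom.

From the structures alone, what would one expect? The forecaster reasoned that a four-centre migration of this kind should be ill suited to a smooth rearrangement, so that the barrier would be high, above ordinary pericyclic steps but below homolytic cleavage. The forecaster thought that the hydroxyl on C8 could ease positive character at that carbon by lone-pair donation, and it reasoned that the hydroxymethyl group would act as a spectator. For the geometry, the forecaster expected the breaking bond to be stretched, since the carbonyl at C1 would begin to form and the hydroxyl lone pair would relieve C8. The forming bond should be the longer of the two, the forecaster argued, because carbon-carbon bonding would develop later and C4 would still keep double-bond character. The forecaster concluded that the breaking bond would be further along than the forming one.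

Now the saddle point itself. The calculation gives 1.66 Å for C8-O7 and 2.03 Å for C4-C8 at the transition state. On the breaking bond: the forecast of 1.85 Å for C8-O7 came out 0.19 Å too long. On the forming bond: the forecast of 2.05 Å for C4-C8 came out 0.02 Å too long, which counts as a hit.

How far has each bond come? A word on terms: by bond order is meant the Wiberg bond order in the IAO basis, by charge the IAO charge, at B3LYP-D3(BJ)/def2-SVP on the data set's geometries. At the saddle point we find C8-O7 with a bond order of 0.57 at the transition state and C4-C8 with a bond order of 0.41. As shares of the change: C8-O7 stands at 46% of its change in bond order, and C4-C8 stands at 42% of its change in bond order. On the two changing bonds set side by side: the blind forecast that C8-O7 would be further along than C4-C8 at the transition state does not hold: at the transition state, C8-O7 and C4-C8 are about equally far along. The two bonds in the backbone of the ring are worth a look as well, and the calculation gives C4-C1 with a bond order of 1.32 at the transition state and C1-O7 with a bond order of 1.38. Where does the charge sit in the ring? The calculation shows C8 with a charge of 0.61 e, C4 with a charge of -0.47 e and O7 with a charge of -0.34 e. For the pair of forming and breaking bonds as a whole, the two forming and breaking bonds have made 44% of their change in bond order on average, and the saddle point is central.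

Only now do we ask how high this sits. The convention for what follows: unless something else is named, an energy here is an electronic energy at B3LYP-D3/TZVP in the gas phase, and a barrier is counted from the reactant as the data set optimised it on its own. The saddle point and the energies, at B3LYP-D3/TZVP, come from the RGD1 data set, which assigned the saddle point to this reaction with a trained classifier and reports no path followed from it at a DFT level; ours, on the data set's geometries, are the bond orders and charges, at B3LYP-D3(BJ)/def2-SVP. The data set lists this step in the opposite direction: the side told here as the reactant is the one that it lists as the product, and the barrier told here is counted from the data set's own energies of the saddle point and of that side.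

For the climb the calculation gives a 55.1 kcal/mol barrier in electronic energy at B3LYP-D3/TZVP in the gas phase (above the reactant as the data set optimised it on its own). On the barrier: the blind forecast of 42.0 kcal/mol for the barrier in electronic energy at B3LYP-D3/TZVP in the gas phase (above the reactant as the data set optimised it on its own) came out 13.1 kcal/mol too low. How do the two sides compare? The calculation gives a reaction energy of -13.9 kcal/mol in electronic energy at B3LYP-D3/TZVP in the gas phase (between the molecules of the two sides, each as the data set optimised it on its own). For the way back, from the keto acid, we have a reverse barrier in electronic energy at B3LYP-D3/TZVP in the gas phase (above the product as the data set optimised it on its own) that comes to 69.0 kcal/mol.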